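`CO[C:5](=O)[CH-:6][N+:4](C)(C)[CH2:3][C:7](F)=[CH2:1]`

Question: for the step drawn below, how high is the barrier, and on what does that number depend?

The ester group sits on C6 through its carbonyl carbon C5, and C6 also keeps one hydrogen and the formal negative charge. Bonded to C6 is N4, a quaternary nitrogen with the formal positive charge and two methyl groups. N4 also carries the methylene carbon C3, which is joined to C7. C7 bears fluorine and a double bond to the terminal methylene carbon C1.

The step as drawn is `CO[C:5](=O)[CH-:6][N+:4](C)(C)[CH2:3][C:7](F)=[CH2:1]>>CO[C:5](=O)[C@H:6]([CH2:1][C:7](F)=[CH2:3])[N:4](C)C`. Across the arrow, C1-C6 forms and C3-N4 breaks, while C7-C3 rises to a double bond and C1-C7 drops to a single bond. The product is a neutral tertiary amine with no formal charge.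

The step drawn here, read from left to right, is a [2,3]-sigmatropic rearrangement of an allylic sulfonium or ammonium ylide.

The forecaster reasoned that the charge-separated ylide starts high in energy and that the step should be easy. The forecaster thought the ester on C6 would make the ylide less nucleophilic and raise the barrier somewhat. It expected the fluorine on C7 to leave attack at C1 unhindered. The two methyl groups on N4 should give a compact transition state. The forecaster argued that trading a carbon-nitrogen bond for a carbon-carbon bond and losing the charge separation should make the step strongly downhill. It expected the ester's stabilisation of the ylide to temper that somewhat.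

For the computed answer, what follows is electronic energy at ωB97M-V/def2-TZVP on geometries from B3LYP-D3(BJ)/def2-SVP in the gas phase wherever nothing else is named, with each barrier counted from the reactant at its lowest located minimum.

The calculation arrives at a barrier of 16.9 kcal/mol in electronic energy above the reactant at its lowest located minimum at ωB97M-V/def2-TZVP//B3LYP-D3(BJ)/def2-SVP in the gas phase.

The blind forecast of 12.0 kcal/mol for the barrier in electronic energy above the reactant at its lowest located minimum at ωB97M-V/def2-TZVP//B3LYP-D3(BJ)/def2-SVP in the gas phase was 4.9 kcal/mol too low.

The count has a second possible starting point, the structure from which the path itself sets out. Counted from there, the step has a barrier of 11.2 kcal/mol in electronic energy above the minimum at the reactant end of the path at ωB97M-V/def2-TZVP//B3LYP-D3(BJ)/def2-SVP in the gas phase.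

The next question is what the level of theory does to the number. With the saddle point and the minima on both sides kept as optimised at B3LYP-D3(BJ)/def2-SVP, the barrier in electronic energy above the reactant at its lowest located minimum in the gas phase comes to 10.5 kcal/mol at B3LYP-D3(BJ)/def2-SVP, 16.3 kcal/mol at M06-2X/def2-TZVP, 12.8 kcal/mol at PBE0-D3(BJ)/def2-SVP and 16.9 kcal/mol at ωB97M-V/def2-TZVP.

Two of these levels can also be compared directly with the one that supplied the geometries. Set against B3LYP-D3(BJ)/def2-SVP, M06-2X/def2-TZVP//B3LYP-D3(BJ)/def2-SVP raises the barrier, counted from the reactant at its lowest located minimum, by 5.8 kcal/mol, both in electronic energy in the gas phase. In the same way, set against B3LYP-D3(BJ)/def2-SVP, PBE0-D3(BJ)/def2-SVP//B3LYP-D3(BJ)/def2-SVP raises the barrier, counted from the reactant at its lowest located minimum, by 2.3 kcal/mol, both in electronic energy in the gas phase.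

What remains is where the step leads.

The step ends with a -40.5 kcal/mol reaction energy in electronic energy between the minima at the two ends of the path at ωB97M-V/def2-TZVP//B3LYP-D3(BJ)/def2-SVP in the gas phase.

The same path also shows a -42.4 kcal/mol reaction energy in electronic energy between the minima at the two ends of the path at B3LYP-D3(BJ)/def2-SVP in the gas phase.

The step also carries a -38.2 kcal/mol reaction energy in electronic energy between the separate, relaxed molecules of the two sides at ωB97M-V/def2-TZVP//B3LYP-D3(BJ)/def2-SVP in the gas phase.

The blind forecast of -40.0 kcal/mol for the reaction energy in electronic energy between the separate, relaxed molecules of the two sides at ωB97M-V/def2-TZVP//B3LYP-D3(BJ)/def2-SVP in the gas phase was 1.8 kcal/mol too low, which counts as a hit.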